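I start at the reactant end of the path, with the two partners as drawn and each bond as the drawing has it. The reaction is `CC[N+:2](=[CH2:5])[O-:3].C/[CH:7]=[N:9]/C>>CC[N:2]1[CH2:5][C@@H:7](C)[N:9](C)[O:3]1`. As drawn, from left to right, this step is a 1,3-dipolar cycloaddition of a nitrone to an imine. This way round is computed here as a rival to the other one; whether partners of these two kinds take it in an experiment is not said here.

I read the left partner, `CC[N+:2](=[CH2:5])[O-:3]`, atom by atom. N2 carries the ethyl group and the positive charge. It has a double bond to C5, a methylene end, and a single bond to O3, which carries the negative charge. So C5, N2 and O3 form a chain of three atoms, with N2 in the middle. Now the right partner, `C/[CH:7]=[N:9]/C`. C7 carries a methyl group and one hydrogen. It has a double bond to N9, and N9 carries the other methyl group.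

Next the product, `CC[N:2]1[CH2:5][C@@H:7](C)[N:9](C)[O:3]1`. I walk round the ring: N2, C5, C7, N9, O3, and back to N2. That is five atoms, and the formal charges are gone. Two bonds form, C5-C7 and O3-N9. C5-N2 drops to a single bond. C7-N9 drops to a single bond. N2 and O3 stay joined on both sides of the drawing. The ethyl group on N2 and the methyl groups on C7 and N9 stay where they are drawn.

That settles what the drawing can tell me. Now I fix my terms. Energies are given in electronic energy at B3LYP-D3(BJ)/def2-SVP in the gas phase, unless something else is named, and a barrier is counted from the complex of the two partners. In the same way, by bond order is meant the Wiberg bond order in the IAO basis, by charge the IAO charge.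

The atoms to watch are C5 and C7 on one side, O3 and N9 on the other. At 4% of the stretch of the path in which the bonds change the electronic energy at B3LYP-D3(BJ)/def2-SVP in the gas phase is 9.8 kcal/mol above the complex of the two partners, with C5-C7 at 2.59 Å (bond order 0.06), O3-N9 at 2.54 Å (0.05).

Where does the transition state lie? The transition state comes at 51% of the stretch of the path in which the bonds change. The reacting atoms form a ring of five atoms there, and the calculation has the endo form: the methyl group on C7 points to the side of N2, the dipole's middle atom.

How far have C5-C7 and O3-N9 come at that point, taken as a pair? The two forming bonds have made 47% of their change in bond order at the transition state, on average: by that measure (under 40% early, over 60% late) it is central; where it lies on the way, in per cent of the stretch, is another measure. Along the path the bonds change in one stage.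

How high is the transition state? The calculation gives a barrier of 25.5 kcal/mol in electronic energy above the complex of the two partners at B3LYP-D3(BJ)/def2-SVP in the gas phase, and right beside it stands a barrier of 29.2 kcal/mol in electronic energy above the complex of the two partners at ωB97M-V/def2-TZVP//B3LYP-D3(BJ)/def2-SVP in the gas phase.

I go on along the path and look again at C5 and C7, then at O3 and N9. At 74% of the stretch of the path in which the bonds change the electronic energy at B3LYP-D3(BJ)/def2-SVP in the gas phase is 21.3 kcal/mol above the complex of the two partners, with C5-C7 at 1.63 Å (bond order 0.85), O3-N9 at 1.96 Å (0.56).

At 74% of that stretch the path is not yet at its end: the energy there lies 10.3 kcal/mol above the minimum at the product end of the path. For the step as a whole I write down an 11.0 kcal/mol reaction energy in electronic energy between the minima at the two ends of the path at B3LYP-D3(BJ)/def2-SVP in the gas phase.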